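`COC(=O)c1ccc([C:1]2=[C:4](C)[CH2:3]O[CH2:7]2)cc1`

Note to self: read the drawing properly. On C1 sits a benzene ring that carries an ester group at its para position. On C4 sits a methyl group. C7 and C3 are methylene carbons, and each is bonded to the ring oxygen. C7 is the neighbour of C1, so the aryl group stands next to one of the carbons that gives up a hydrogen. C3 is the neighbour of C4, so the methyl group stands next to the other. Apart from their hydrogens, C7 and C3 carry only the ring atoms. The reaction as drawn is `COC(=O)c1ccc([C:1]2=[C:4](C)[CH2:3]O[CH2:7]2)cc1>>COC(=O)c1ccc(-[c:1]2[c:4](C)[cH:3]o[cH:7]2)cc1.[H][H]`.

The step drawn here, read from left to right, is a loss of dihydrogen from a five-membered ring (a 1,4-elimination across the ring).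

Now the molecules one at a time. The reactant, `COC(=O)c1ccc(C2=C(C)COC2)cc1`, has a five-membered ring of four carbons and one oxygen, with one carbon-carbon double bond in it. The products are `COC(=O)c1ccc(-c2cocc2C)cc1`, a furan that still bears the aryl and methyl groups, and `[H][H]`, dihydrogen.

The hydrogens that leave are H7 on C7 and H3 on C3. These two carbons are not bonded to each other: the ring oxygen links them on one side, and C1 and C4 link them on the other. C7-H7 breaks, H3-C3 breaks, and H3-H7 forms as a new bond, so two bonds break and one forms. Each of C7 and C3 has two hydrogens in the reactant and keeps one in the furan.

The rest of the change is in the ring's carbon framework. In the reactant the double bond lies between C1 and C4. In the furan, C4-C1 drops to a single bond, C1-C7 rises to a double bond and C3-C4 rises to a double bond. Each new double bond therefore ends at a carbon bonded to the ring oxygen. The ester group, the benzene ring and the methyl group are drawn the same on both sides of the arrow, and both bonds from the ring oxygen to carbon stay drawn as single bonds.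

So the atoms to watch along the path are H7, H3, C7 and C3.

How far a bond has come means the share that it has made of its change in Wiberg bond order between the path's two ends; energies are electronic, at B3LYP-D3(BJ)/def2-SVP, in the gas phase, counted from the minimum at the reactant end of the path.

The step has a barrier of 51.0 kcal/mol and a reaction energy of +13.2 kcal/mol.

The saddle point in numbers: H3-H7 1.05 Å (bond order 0.43), H3-C3 1.52 Å (bond order 0.45) and C7-H7 1.50 Å (bond order 0.46).

On the mean the three forming and breaking bonds have come 48% of their way at the saddle point; the 128 steps of its class computed alike show a median of 47%, eight of ten between 45% and 55%: this step lies inside that span.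

Cut in two at their median reaction energy, +10.1 kcal/mol, these steps part so: the less uphill half has its saddle points at a median of 45%, the other half at 48%: in this class the bonds have come less far at the saddle points of the less uphill steps; this step is of the more uphill half.

Three classes computed alike, in the order of their median reaction energies, each with that median and with the median of how far the bonds have come at its saddle points: 65 steps of the kind a loss of carbon dioxide from a dioxazolone to an isocyanate (the Lossen type): -46.0 kcal/mol, 45%; 90 steps of the kind a Wolff rearrangement: -23.2 kcal/mol, 40%; this step's own class, 128 steps: +10.1 kcal/mol, 47%.

Within 8 points of the median of this step's class: there lie eight of ten or more of its steps, and so much a next step of the class has to allow for; less far the less uphill that next step is. At the more reliable ωB97M-V/def2-TZVP the median reaction energy for the Wolff rearrangement would be about -33 kcal/mol in place of -23.2 kcal/mol.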